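`C1CC(/[CH:4]=[S+:2]/[O-:3])C1.CC(=O)[C:5]#[CH:7]`

Student: What happens between this sulfine and this alkyne, how far is the barrier of the step corrected, and what margin do I keep on a further reaction of the class?

Tutor: Start with the ring of reacting atoms at the saddle point: it has five atoms, C4, S2, O3, C5 and C7, and you can find each of them in the reaction as drawn, `C1CC(/[CH:4]=[S+:2]/[O-:3])C1.CC(=O)[C:5]#[CH:7]>>CC(=O)[C:5]1=[CH:7][C@@H:4](C2CCC2)[S:2][O:3]1`.

As drawn, from left to right, this step is a 1,3-dipolar cycloaddition of a sulfine (a thiocarbonyl oxide) to an alkyne.

Take the sulfine, `[O-:3]/[S+:2]=[CH:4]/C1CCC1`, on its own. Its reacting unit is the chain C4, S2, O3: C4 is double-bonded to S2, and S2 is single-bonded to O3. As drawn, S2 carries a formal positive charge and O3 a formal negative charge, and the molecule is neutral overall. C4 bears one hydrogen and a cyclobutyl group, a ring of four carbons that has no bond on the list of changes.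

Now the alkyne, `[CH:7]#[C:5]C(C)=O`. Its triple bond joins C5 and C7. C5 bears an acetyl group, and C7 bears a hydrogen, which makes this a terminal alkyne.

The two ends of the sulfine chain meet the two alkyne carbons. C4 meets C7, the carbon with the hydrogen, and C4-C7 forms. O3 meets C5, the carbon with the acetyl group, and O3-C5 forms. C4-S2 drops to a single bond. C7-C5, a triple bond in the alkyne, is a double bond in the product.

The product, `CC(=O)[C:5]1=[CH:7][C@@H:4](C2CCC2)[S:2][O:3]1`, has a new ring, closed through C4, S2, O3, C5 and C7, and it carries no formal charges. C4 is now a stereocentre bearing its hydrogen, the cyclobutyl group, S2 and C7. C5 bears O3 and the acetyl group, and C7 keeps its hydrogen.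

Counted from the separated molecules; in this class two molecules meet at the saddle point; all at B3LYP-D3(BJ)/def2-SVP, geometries and harmonic frequencies too, as ideal gases at 298.15 K and 1 atm each.

The Gibbs free energy of activation is the electronic barrier plus the changes in zero-point energy and thermal enthalpy, plus the entropy term, which is minus the temperature times the change in entropy.

The barrier goes from 6.4 kcal/mol in electronic energy to 19.9 kcal/mol in free energy: by +13.5 kcal/mol.

Two molecules become one unit at the saddle point, so free motion turns into vibration: the entropy term alone comes to +13.0 kcal/mol.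

Four in five of 615 counted reactions of the class show a correction from +12.6 kcal/mol to +15.3 kcal/mol, median +13.8 kcal/mol; here it lies inside that range.

A margin of 1.5 kcal/mol around the electronic barrier plus 13.8 kcal/mol took in at least four in five of these reactions: keep it for a further reaction.

Here: 6.4 kcal/mol plus 13.8 kcal/mol makes 20.2 kcal/mol, against 19.9 kcal/mol computed: 0.3 kcal/mol apart, inside the margin. A basis as small as def2-SVP describes oxidised sulfur poorly. On the same geometries the more reliable ωB97M-V/def2-TZVP gives this step an electronic barrier of 17.9 kcal/mol.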